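`CC(C)[C:5]#[N+:3][O-:4].C[C:8](C=O)=[CH2:6]`

The ring of atoms in which the bonds change holds five atoms at the saddle point: C5, N3, O4, C8 and C6. It belongs to this reaction as drawn: `CC(C)[C:5]#[N+:3][O-:4].C[C:8](C=O)=[CH2:6]>>CC(C)[C:5]1=[N:3][O:4][C@:8](C)(C=O)[CH2:6]1`. At the transition state the formyl group's carbonyl is s-cis to the reacting double bond C6-C8.

What does each molecule bring to that ring? From `CC(C)[C:5]#[N+:3][O-:4]` come three atoms in a row: C5, joined by a triple bond to N3, and O4 on N3. N3 bears a formal positive charge and O4 a formal negative one, and C5 also carries the isopropyl group. From `[CH2:6]=[C:8](C)C=O` come two atoms, the ends of the double bond C6-C8. C6 is a methylene end; C8 carries a methyl group and the formyl group.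

Which atom joins which? The three-atom unit has its ends at C5 and O4, and the double bond has its ends at C6 and C8. In the drawn product, C5-C6 forms and O4-C8 forms. The carbon end of the unit takes the methylene end, and the oxygen takes the carbon that bears the methyl and formyl groups.

What becomes of the bonds already there? C5-N3 drops to a double bond, and C6-C8 drops to a single bond. The formal charges on N3 and O4 are gone in the drawn product.

What stands at the end? `CC(C)[C:5]1=[N:3][O:4][C@:8](C)(C=O)[CH2:6]1` is a five-membered ring, running C5, N3, O4, C8, C6 and back to C5. The isopropyl group stays on C5, and the formyl group stays on C8 with its carbon-oxygen double bond intact. C8 now has four different groups on it, and the product is drawn as one of its two mirror forms.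

How high is the barrier to this ring?

No structure was relaxed in a solvent: each number there rests on single points at the gas-phase geometries and is set against the gas phase; energies are electronic, at B3LYP-D3(BJ)/def2-SVP, the barrier counted from the complex of the two partners; 0.5 kcal/mol or less counts as about the same. For this step the calculation gives a barrier of 12.4 kcal/mol in the gas phase. Acetonitrile lowers the barrier by 1.4 kcal/mol in the conductor-like model and lowers it by 1.6 kcal/mol in SMD. Toluene lowers the barrier by 0.7 kcal/mol in the conductor-like model and lowers it by 0.7 kcal/mol in SMD. In the conductor-like model the barrier comes out 0.7 kcal/mol lower in acetonitrile than in toluene.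

The charges are IAO charges. The labelled atoms are C5, N3 and O4 of the three-atom unit and C6 and C8 of the double bond, where C5-C6 and O4-C8 form, C5-N3 drops to a double bond and C6-C8 drops to a single bond. At the transition state the labelled atoms bear 0.13 e less charge, signs aside, than at the reactant end of the path. Take 100 steps computed alike whose labelled atoms bear over 0.10 e less charge, signs aside, at the transition state: acetonitrile in the conductor-like model lowers the barrier in 31 of them, leaves it about the same in 36 and raises it in 33; this step is among the 31 with the lower barrier; in SMD acetonitrile lowers this step's barrier.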